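Start with the groups, class, at the reacting atoms of this step: `CC(=O)[C:2]#[N+:8][N-:7]C.FC(F)(F)[N:4]=[CH2:6]>>CC(=O)[C:2]1=[N:8][N:7](C)[CH2:6][N:4]1C(F)(F)F`. As drawn, from left to right, this step is a 1,3-dipolar cycloaddition of a nitrile imine to an imine. What sits at C2 of the nitrile imine? You see an acetyl group there, with its carbonyl carbon bonded directly to C2. And at the other end of that chain? N7 carries a methyl group and the formal minus charge, while N8, between N7 and C2, carries the formal plus charge and no substituent. Now the imine: its nitrogen, N4, bears a trifluoromethyl group, and its carbon, C6, is a methylene end with two hydrogens. What stands on the right-hand side? One molecule, a five-membered ring made of C2, N8, N7, C6 and N4, drawn with no formal charges. Which bonds are new there? You count two: C2-N4 forms and N7-C6 forms. Which bonds are gone? As drawn, no pair of bonded atoms comes apart. C2-N8 is triple on the left and double on the right. N4-C6 drops to a single bond. One set of geometries, optimised at B3LYP-D3(BJ)/def2-SVP, serves both levels; the energies are electronic, in the gas phase; by reaction energy is meant the difference between the separate, relaxed molecules of the two sides. This step's reaction energy reads -61.6 kcal/mol at B3LYP-D3(BJ)/def2-SVP and -51.7 kcal/mol at B3LYP-D3(BJ)/def2-TZVP; that is a shift of +9.9 kcal/mol. In this class, with 56 steps counted, the median shift is +7.8 kcal/mol and eight of ten fall between +6.6 kcal/mol and +9.8 kcal/mol; this step, one of those counted, lies over that span. With a further step of this class in hand, add 7.8 kcal/mol to the value at B3LYP-D3(BJ)/def2-SVP, and the result estimates that step's reaction energy at B3LYP-D3(BJ)/def2-TZVP, usually to within 2.0 kcal/mol (how far that span reaches from its median); what the margin covers is the shift's spread among the counted steps, not the error of either level. For this step the rule yields -61.6 kcal/mol plus 7.8 kcal/mol, that is -53.8 kcal/mol; the calculation at B3LYP-D3(BJ)/def2-TZVP has -51.7 kcal/mol; the difference, 2.1 kcal/mol, is outside the margin; if the 7.8 kcal/mol is left out, the gap comes to 9.9 kcal/mol.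

How often such an estimate holds was counted on some computed cases of the class; for further cases it may hold less often.

With the geometries unchanged, a better level, ωB97M-V/def2-TZVP, gives this step a reaction energy of -63.3 kcal/mol.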